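`CC(=O)[N-:8]/[N+:7](C)=[N:6]/C.C[C:2]#[C:4]C(F)(F)F`

Start with the three nitrogens of the left-hand partner, which stand in a chain: N8, N7, N6. N8, at one end, carries an acetyl group and a formal negative charge. N7, in the middle, carries a methyl group and a formal positive charge, and it is drawn with a double bond to N6. N6, at the other end, holds a methyl group of its own. The second partner is an alkyne with two different ends: C2 bears a methyl group and C4 bears a trifluoromethyl group.

The reaction as drawn is `CC(=O)[N-:8]/[N+:7](C)=[N:6]/C.C[C:2]#[C:4]C(F)(F)F>>CC(=O)[N:8]1[N:7](C)[N:6](C)[C:4](C(F)(F)F)=[C:2]1C`.

The step drawn here, read from left to right, is a 1,3-dipolar cycloaddition of an azimine to an alkyne.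

What must change can be read from the two sides of that scheme. Two bonds form, N6-C4 and N8-C2, and each ties an end of the nitrogen chain to an end of the alkyne. The pairing is fixed by the drawing: the nitrogen with the methyl group meets the carbon with the trifluoromethyl group, and the nitrogen with the acetyl group meets the carbon with the methyl group. N6-N7 drops to a single bond. C4-C2 is drawn triple on the left and double on the right. The atoms N8, N7, N6, C4 and C2 end up in a five-membered ring, and every substituent stays on the atom that carried it at the start.

Those are the drawn structures. What do the two new contacts look like along the path? Barriers are counted from the complex of the two partners; unless something else is named they are given in electronic energy, in the gas phase, at B3LYP-D3(BJ)/def2-SVP. The charges are IAO charges and the bond orders are of Wiberg's kind, in the IAO basis.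

The two gaps to watch are the one between N6 and C4 and the one between N8 and C2. 26% into the stretch of the path in which the bonds change, the electronic energy at B3LYP-D3(BJ)/def2-SVP in the gas phase stands at 12.5 kcal/mol above the complex of the two partners; N6-C4 is 2.35 Å long (bond order 0.16), N8-C2 is 2.40 Å long (0.15).

Where on this stretch does the transition state lie? The transition state lies at 41% of the stretch of the path in which the bonds change. Judged by how far the bond changes have come, the transition state is early.

How high is that point? Reaching the transition state means crossing a barrier of 14.3 kcal/mol in electronic energy above the complex of the two partners at B3LYP-D3(BJ)/def2-SVP in the gas phase. A second calculation gives a barrier of 15.9 kcal/mol in electronic energy above the complex of the two partners at ωB97M-V/def2-TZVP//B3LYP-D3(BJ)/def2-SVP in the gas phase.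

Do the two new bonds change one after the other, or as a pair? Along the path N6-C4 and N8-C2 change together. The path runs in one stage.

Beyond the transition state, the same two gaps are the ones to read again, with their bond orders beside them. 76% into the stretch of the path in which the bonds change, the electronic energy at B3LYP-D3(BJ)/def2-SVP in the gas phase stands at 5.9 kcal/mol below the complex of the two partners; N6-C4 is 1.76 Å long (bond order 0.80), N8-C2 is 1.75 Å long (0.76). At 76% of that stretch the path is not yet at its end: the energy there lies 43.3 kcal/mol above the minimum at the product end of the path. The step as a whole carries a reaction energy of -49.2 kcal/mol in electronic energy between the minima at the two ends of the path at B3LYP-D3(BJ)/def2-SVP in the gas phase.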